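I start with what is drawn: `CN(N)[C:1](O)=[O:8].C[CH2:6][CH2:7][OH:3]>>[O:3]=[CH2:7].CN(N)[C:1](O)([OH:8])[CH2:6]C`. On the left, C1 is a carbonyl carbon. It carries the double-bonded O8, a hydroxyl group, and a nitrogen that bears a methyl group and an amino group. The partner is a three-carbon alcohol chain. A methyl group sits on C6, C6 is joined to C7, C7 is joined to O3, and H3 sits on O3. Both C6 and C7 carry two hydrogens. On the right there are two molecules again. One holds C7 double-bonded to O3. The other has C1 with an ethyl group attached through C6, two hydroxyl groups, and the same nitrogen.

Now the bookkeeping. C6-C1 forms. H3-O8 forms. C7-C6 breaks. O3-H3 breaks. C7-O3 rises to a double bond. C1-O8 drops to a single bond. So two bonds form and two break. The hydroxyl group on C1 and the nitrogen stay off this list. I write down the moves as drawn: C6 leaves C7 and lands on C1, and H3 leaves O3 and lands on O8. Now I trace the reacting atoms: C1, O8, H3, O3, C7, C6, and back to C1. That makes a ring of six atoms at the transition state.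

Two things stay open. Where on the path does the transition state lie? And do these bonds change together or one after the other?

I fix my terms now. Unless something else is named, an energy here is an electronic energy at B3LYP-D3(BJ)/def2-SVP in the gas phase, and a barrier is counted from the complex of the two partners. Also, by bond order is meant the Wiberg bond order in the IAO basis.

There are two things to look at: the gap between C6 and C1, and where H3 stands between O3 and O8. 2% into the stretch of the path in which the bonds change, the electronic energy at B3LYP-D3(BJ)/def2-SVP in the gas phase stands at 29.6 kcal/mol above the complex of the two partners; C6-C1 is 2.71 Å long (bond order 0.01), H3-O8 is 1.58 Å long (0.14), C7-C6 is 1.71 Å long (0.96), O3-H3 is 0.98 Å long (0.74).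

Next I want the top of the climb. Where does it lie? The transition state comes at 62% of the stretch of the path in which the bonds change, and judged by how far the bond changes have come, the transition state is late. How high is it? The climb comes out as a 91.5 kcal/mol barrier in electronic energy above the complex of the two partners at B3LYP-D3(BJ)/def2-SVP in the gas phase. Beside it stands a 97.0 kcal/mol barrier in electronic energy above the complex of the two partners at ωB97M-V/def2-TZVP//B3LYP-D3(BJ)/def2-SVP in the gas phase.

Now the sequence. I have two moves to compare, the move of H3 and the move of C6. Do they run as one event? Along the path the bonds change in one stage. And the two bonds at H3? Along the path O3-H3 and H3-O8 change together. How does the new carbon bond compare with them? Along the path O3-H3 changes before C6-C1, and along the path C6-C1 lags behind H3-O8.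

Then I look past the top, at the same four bonds. 98% into the stretch of the path in which the bonds change, the electronic energy at B3LYP-D3(BJ)/def2-SVP in the gas phase stands at 74.0 kcal/mol above the complex of the two partners; C6-C1 is 1.85 Å long (bond order 0.81), H3-O8 is 0.97 Å long (0.77), C7-C6 is 2.51 Å long (0.05), O3-H3 is 1.70 Å long (0.09). The point at 98% of that stretch is not the path's end: its energy stands 38.1 kcal/mol above the minimum at the product end of the path. For the whole step I have a reaction energy in electronic energy between the minima at the two ends of the path at B3LYP-D3(BJ)/def2-SVP in the gas phase that comes to 35.9 kcal/mol.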